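`Fc1cccc([CH2:6][OH:1])c1.CC/[CH:9]=[N:8]/C`

Start with the groups at the reacting atoms. C6 is a methylene carbon that bears the hydroxyl oxygen O1 and is joined to a benzene ring with a fluorine meta to it. On the imine, C9 carries an ethyl group and N8 a methyl group. The step as drawn is `Fc1cccc([CH2:6][OH:1])c1.CC/[CH:9]=[N:8]/C>>Fc1cccc([CH:6]=[O:1])c1.CC[CH2:9][NH:8]C`. As drawn, from left to right, this step is an uncatalysed transfer of two hydrogens from an alcohol to an imine.

On the left stand two molecules: the fluorinated benzyl alcohol, with H1 on O1 and H6 on C6, and the imine, whose C9 is double-bonded to N8 and carries one hydrogen of its own. On the right stand an aldehyde and an amine. H6 passes from C6 to C9: H6-C6 breaks and H6-C9 forms. H1 passes from O1 to N8: O1-H1 breaks and H1-N8 forms. C6-O1 rises to a double bond, which makes C6 the aldehyde carbon, with one hydrogen left on it. C9-N8 drops to a single bond. C9 is now a methylene carbon at the end of a propyl chain on N8, and that nitrogen bears the propyl chain, the methyl group and H1.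

Reaction energies are differences between the separate, relaxed molecules of the two sides; one set of geometries, optimised at B3LYP-D3(BJ)/def2-SVP, serves both levels; all energies are electronic energies in the gas phase. From B3LYP-D3(BJ)/def2-SVP to ωB97M-V/def2-TZVP this step's reaction energy goes from -8.0 kcal/mol to -5.4 kcal/mol: the reaction energy shifts by +2.6 kcal/mol. Among the 188 steps counted for this class, the shift has its median at +1.7 kcal/mol; +0.2 kcal/mol to +2.8 kcal/mol holds eight of ten; not among those counted, this step lies inside that span. With a further step of this class in hand, its reaction energy at B3LYP-D3(BJ)/def2-SVP plus 1.7 kcal/mol stands for the one at ωB97M-V/def2-TZVP, allowing 1.5 kcal/mol (how far that span reaches from its median); such a margin covers the move from one level to the other and says nothing of the error left at the second; in this class the margin exceeds half of the median shift (1.5 kcal/mol against 1.7 kcal/mol): eight of ten counted steps shift the same way, by anything from +0.2 kcal/mol to +2.8 kcal/mol, so the rule gives the direction rather than the size. This step by the rule: -8.0 kcal/mol plus 1.7 kcal/mol comes to -6.3 kcal/mol; the calculation at ωB97M-V/def2-TZVP has -5.4 kcal/mol; the two values lie 0.9 kcal/mol apart, inside the margin; the rule aside, 2.6 kcal/mol separates the value at B3LYP-D3(BJ)/def2-SVP from the value at ωB97M-V/def2-TZVP.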